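Start with the drawing, as you always should: `[CH:3](CN(c1noc(C)[c:9]1)C(=O)c1cc(-c2ccccc2)nc2c1cccc2)=[CH2:4]>>c1c(c2c(nc1-c1ccccc1)cccc2)C(=O)N1C[CH:3][CH2:4][c:9]2c1noc2C`. C9 is the radical carbon of the isoxazole ring. Its two neighbours are the ring carbon bearing the methyl group and the ring carbon bearing the amide nitrogen. That nitrogen carries the quinoline carbonyl group and the allyl group. C4 is the terminal methylene of the allyl group, and C3 is the carbon next to it. Which bonds change? C4-C9 forms, and C4-C3 becomes a single bond, which leaves the radical on C3 in the product. The change drawn is a closure of a six-membered ring by an aryl radical on an allyl group.

What would you expect from the structures alone? The forecaster reasoned that the in-plane radical orbital at C9 would be very reactive. It expected a strong new bond and a strongly exothermic step. That should mean an early transition state with a long forming bond. The forecaster thought that attack at the unsubstituted terminal carbon would be easy. It reasoned that the tether would add a cost, since the alkene would have to reach across the ring. Freezing the rotations of the allyl arm should add a penalty in free energy as well.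

So how long are the bonds at the transition state? The transition state shows a C4-C9 distance of 2.34 Å in the transition state, with C4-C3 at 1.35 Å in the transition state. The guess of 2.32 Å for C4-C9 came out 0.02 Å too short. For comparison, the reactant has C4-C3 measuring 1.32 Å at the reactant end. The product has C4-C3 at 1.49 Å at the end of the path, beside C4-C9 of length 1.50 Å in the path's last minimum.

Now for the energies: numbers mean gas-phase free energy (1 atm, 298 K, low modes after Grimme), counted from the minimum on the reactant side. The neural network potential OrbMol v2 gave both energies and geometries. How high is the climb? The computation gives a barrier that comes to 3.6 kcal/mol. The blind forecast of 9.0 kcal/mol for the barrier turned out 5.4 kcal/mol too high. And the energy of the whole step? For the ring closure you get a reaction energy of -44.3 kcal/mol from the first minimum to the last. The path started from a single starting conformer. The potential was built to copy ωB97M-V/def2-TZVPD.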